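The reaction `CC[C:5](/[CH:1]=[CH:7]\[CH:2]=[CH2:3])=[CH2:9]>>CC[C:5]1=[CH:1][CH:7]=[CH:2][CH2:3][CH2:9]1` carries one substituent on its reacting carbons: an ethyl group on C5. The step drawn here, read from left to right, is a 6 pi electrocyclic ring closure. The reactant is an open-chain triene whose six reacting carbons run in the order C9, C5, C1, C7, C2, C3. Its three double bonds are C5-C9, C7-C1 and C3-C2, and they alternate with the two single bonds C1-C5 and C2-C7. The two ends of that chain, C9 and C3, are methylene ends, each bearing two hydrogens and no other group. C1, C7 and C2 each bear one hydrogen. C5 is the one branch point: beside C9 and C1 it holds the ethyl group, a methylene carbon joined to a methyl group, and this group lies outside the chain of reacting atoms. Across the double bond C7-C1, the neighbours C5 and C2 stand cis as drawn. One new bond forms in this step: C3-C9, between the two methylene ends, which are separated in the reactant by four carbons. Three bonds drop to a single bond: C5-C9, C3-C2 and C7-C1. Two rise to a double bond: C1-C5 and C2-C7. No bond breaks outright, and every hydrogen stays on its carbon. The product `CC[C:5]1=[CH:1][CH:7]=[CH:2][CH2:3][CH2:9]1` is an ethyl-substituted cyclohexadiene: C3-C9 closes a six-membered carbon ring, in which C3 and C9 are now adjacent methylene carbons and C5 bears the ethyl group on a ring double bond. Geometries from B3LYP-D3(BJ)/def2-SVP; on them electronic energies in the gas phase, barriers from the reactant at its lowest located minimum. +2.4 kcal/mol: by so much this step's barrier moves from B3LYP-D3(BJ)/def2-SVP, 25.7 kcal/mol, to ωB97M-V/def2-TZVP, 28.1 kcal/mol. Its class, 171 steps computed alike, has a median of +1.8 kcal/mol for that change, with eight of ten from +1.0 kcal/mol to +3.1 kcal/mol: this step lies inside that span. A next step of this class computed alike: its barrier at B3LYP-D3(BJ)/def2-SVP plus the class's median, give or take 1.3 kcal/mol, is what to expect at ωB97M-V/def2-TZVP: it held in eight of ten or more of these steps. Tried on this step: 27.5 kcal/mol expected, 28.1 kcal/mol found at ωB97M-V/def2-TZVP: off by 0.6 kcal/mol, inside the allowance.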